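Bonds to make and break in `[H]/N=C1\C/[C:3](=N\[H])[O:4][CH:6]1[O:8]C>>[H]/N=C(\C/[C:3](=N\[H])[O:8]C)[CH:6]=[O:4]`: C3-O8 forms, C3-O4 breaks, C6-O8 breaks. By its class are meant the steps of two public data sets, computed anew, that share its pattern of bonds formed, broken and changed in order between the same elements.

Start with the reactant. It's a five-membered ring made of C3, O4, C6 and two unlabelled carbons. Going round from C3: a methylene carbon, then an imine carbon, then C6, then O4, which closes back on C3. C3 is an imine carbon as well: it has a double bond to a nitrogen carrying one hydrogen, and its two single bonds go to the methylene carbon and to O4. C6 is a saturated carbon with four different neighbours: one hydrogen, O4 in the ring, O8 outside it, and the ring's other imine carbon. O8 has C6 on one side and a methyl group on the other, which makes it a methoxy group hanging off the ring. Neither side of the reaction carries a formal charge as drawn.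

Now the change, read as an exchange at the two carbons. The methoxy group passes from C6 to C3, so C3 swaps O4 for O8, while C6 parts with O8 and keeps O4. C6-O4 rises to a double bond. At the saddle point the reacting atoms C3, O4, C6 and O8 make a ring of four atoms. The product is an open chain, and the new things in it are an aldehyde group, with C6 bearing its hydrogen and a double bond to O4, and a methoxy group on C3, next to the imine nitrogen there. The methyl group stays on O8 throughout, and the methylene carbon and both imine groups stand unchanged.

Barriers from the minimum at the reactant end of the path, in electronic energy, in the gas phase, on geometries optimised at B3LYP-D3(BJ)/def2-SVP. At M06-2X/def2-TZVP this step's barrier is 66.3 kcal/mol, at ωB97M-V/def2-TZVP 63.3 kcal/mol: a move by -3.0 kcal/mol. Eight of ten of the 112 steps of its class computed alike show a move between -5.0 kcal/mol and -2.8 kcal/mol, with a median of -3.6 kcal/mol: this step lies inside that span. A next step of this class computed alike: its barrier at M06-2X/def2-TZVP plus the class's median, give or take 1.4 kcal/mol, is what to expect at ωB97M-V/def2-TZVP: it held in eight of ten or more of these steps. For this step the sum is 62.7 kcal/mol and the barrier at ωB97M-V/def2-TZVP 63.3 kcal/mol: 0.6 kcal/mol apart, within the allowance; with nothing added the two barriers lie 3.0 kcal/mol apart; this step is one of the 112 steps counted.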